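The step starts from the reactant end of the path, with the two sides drawn as `C/[C:3](=[CH:9]/[CH-:7][N+:10](C(F)F)=[CH2:2])[CH3:4]>>C[C:3](/[CH:9]=[CH:7]\[N:10](C(F)F)[CH3:2])=[CH2:4]`. N10 bears the formal positive charge and holds three carbon substituents: the methylene carbon C2 through a double bond, C7 through a single bond, and a difluoromethyl group. C7 bears the formal negative charge and is joined by a single bond to C9. C9 stands in a double bond to C3, and C3 carries two methyl groups. One of these is the methyl group of C4, and H4 is one of its three hydrogens. On the right-hand side the former H4 sits on C2: H4-C4 breaks and H4-C2 forms. C2 thus goes from two hydrogens to three, and C4 from three to two. The chain between them is redrawn in the same step: C4-C3 rises to a double bond, C9-C7 rises to a double bond, C3-C9 drops to a single bond and N10-C2 drops to a single bond. Neither N10 nor C7 bears a formal charge on the right-hand side. The second methyl group on C3 and the difluoromethyl group on N10 stand in the same places on both sides. The step drawn here, read from left to right, is a [1,6] shift of hydrogen from a methyl group, cis to the dipole on the far carbon of the vinyl group, to the methylene end of a vinyl azomethine ylide, giving an N-methyl-1-aminodiene.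

Two things stay open: where the transition state lies on the path, and how high it stands. What follows is electronic energy at B3LYP-D3(BJ)/def2-SVP in the gas phase, with each barrier counted from the minimum at the reactant end of the path, wherever nothing else is named. The bond orders are of Wiberg's kind, in the IAO basis and the charges are IAO charges. H4 is the atom to follow, with C4 as its present partner and C2 as its new one. 3% of the way along the stretch of the path in which the bonds change, the electronic energy at B3LYP-D3(BJ)/def2-SVP in the gas phase lies 0.5 kcal/mol above the minimum at the reactant end of the path; H4-C2 measures 1.91 Å (bond order 0.11), H4-C4 measures 1.14 Å (0.83).

Where does the transition state lie? 33% of the stretch of the path in which the bonds change lies before the transition state. Judged by how far the bond changes have come at the transition state, 25% on average (under 40% early, over 60% late), the transition state is early; the per cent of the stretch says where it lies on the way, which is another measure. How high is the barrier? The climb comes out as a barrier of 1.5 kcal/mol in electronic energy above the minimum at the reactant end of the path at B3LYP-D3(BJ)/def2-SVP in the gas phase. Beside it stands a barrier of 3.7 kcal/mol in electronic energy above the minimum at the reactant end of the path at ωB97M-V/def2-TZVP//B3LYP-D3(BJ)/def2-SVP in the gas phase. The path runs in one stage.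

Attention then returns to H4 and its two carbons, C4 and C2. 74% of the way along the stretch of the path in which the bonds change, the electronic energy at B3LYP-D3(BJ)/def2-SVP in the gas phase lies 16.1 kcal/mol below the minimum at the reactant end of the path; H4-C2 measures 1.12 Å (bond order 0.83), H4-C4 measures 1.74 Å (0.11). The point at 74% of that stretch is not the path's end: its energy stands 13.9 kcal/mol above the minimum at the product end of the path. The step has a -30.0 kcal/mol reaction energy in electronic energy between the minima at the two ends of the path at B3LYP-D3(BJ)/def2-SVP in the gas phase.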